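`CC(C)(C)OC[C:3]#[CH:5].C1CO[BH:6]O1`

Which bonds are made and which are broken among C3, C5, B6 and H6 in `CC(C)(C)OC[C:3]#[CH:5].C1CO[BH:6]O1>>CC(C)(C)OC[C:3](=[CH2:5])[B:6]1OCCO1`?

As drawn, from left to right, this step is a hydroboration of an alkyne by a free monomeric borane, boron and hydrogen adding to one side over four centres.

C3-B6 and C5-H6 are new on the product side, and B6-H6 is gone: two bonds form and one breaks. H6 passes from B6 to C5. C3-C5 is triple on the left and double on the right.

What are the two molecules on the left? The alkyne `[CH:5]#[C:3]COC(C)(C)C` ends in C5, which bears one hydrogen. C3, the other carbon of the triple bond, bears a methylene group, and that methylene is linked through an oxygen to a carbon with three methyl groups, which makes the molecule an ether. The borane `[BH:6]1OCCO1` is a five-membered ring of one boron, two oxygens and two methylene carbons. Its boron, B6, is bound to both ring oxygens and to H6.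

What stands on the right? The product `[CH2:5]=[C:3](COC(C)(C)C)[B:6]1OCCO1` is an alkene. C5 is now a methylene end, carrying the former H6 and the hydrogen it bore in the alkyne. C3 has three neighbours: C5, B6 and the methylene of the ether arm. B6 also has three: C3 and the two ring oxygens.

The comparison is of electronic energies in the gas phase; the geometries come from B3LYP-D3(BJ)/def2-SVP and stay the same at both levels; by reaction energy is meant the difference between the separate, relaxed molecules of the two sides.

This step's reaction energy is -54.7 kcal/mol at B3LYP-D3(BJ)/def2-SVP and -49.8 kcal/mol at B3LYP-D3(BJ)/def2-TZVP, a shift of +4.9 kcal/mol.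

For this class (155 counted steps), shifts run from +4.1 kcal/mol to +5.4 kcal/mol in eight cases of ten, with a median of +4.6 kcal/mol; among those counted, this step lies inside that span.

Given a further step of the class, its reaction energy at B3LYP-D3(BJ)/def2-SVP plus 4.6 kcal/mol stands for the one at B3LYP-D3(BJ)/def2-TZVP, usually to within 0.8 kcal/mol, as far as that span reaches from the median; such a margin covers the move from one level to the other and says nothing of the error left at the second.

Applied to this step, the rule turns -54.7 kcal/mol into -50.1 kcal/mol (plus 4.6 kcal/mol), against -49.8 kcal/mol at B3LYP-D3(BJ)/def2-TZVP, 0.3 kcal/mol away, inside the margin; without the median shift the two values lie 4.9 kcal/mol apart.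

How often such an estimate holds was counted on some computed cases of the class; for further cases it may hold less often.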